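The forecaster could see the drawn structures and the list of bonds that change; no energy, length or charge of the calculation was in its view. The reactant is `C[O:5][C:4](C)(C)[CH:3](N)[C:2]#N`. C3 bears one hydrogen, an amino group and a cyano group whose carbon is C2. C4 bears two methyl groups and a methoxy group whose oxygen is O5. The step cuts this molecule into two products, `C[C:4](C)=[CH:3]N` and `C[O:5][C:2]#N`. O5-C2 forms, C3-C2 breaks, C4-O5 breaks, and C4-C3 rises to a double bond. The amino group stays on C3, the methyl group stays on O5, and C2 keeps its triple bond to nitrogen. At the transition state the reacting atoms O5, C4, C3 and C2 form a ring of four atoms.

The forecaster pictured a concerted four-centre fragmentation. O5 would leave C4 and swing over to C2, while the electrons of C3-C2 would fold into the new double bond between C4 and C3. The forecaster reasoned that such a four-electron reorganization is orbitally unfavourable for a neutral molecule. Some relief should come from polar effects, since C4 with its two methyl groups would become a stabilised electron-poor centre and the amino group on C3 could push electron density into the forming double bond. The forecaster argued that C2 would welcome the incoming oxygen. The forecaster judged the methoxy group a poor leaving group, and it thought a four-membered cyclic transition state an unfavourable arrangement. The forecaster inferred a barrier from these opposing arguments.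

The forecaster reasoned that the oxygen arriving at C2 would drive the breaking of both C4-O5 and C3-C2. The forecaster expected C3-C2, as a single bond between two carbons, to be strongly stretched at the transition state. It expected C4-O5 to start out shorter and to stay shorter than C3-C2 at that point. It concluded that the transition state would be central and that it would look neither clearly reactant-like nor clearly product-like.

Now to the calculation, where the level is M06-2X/def2-TZVP//B3LYP-D3(BJ)/def2-SVP in the gas phase and the energies are given in electronic energy, unless something else is named; a barrier is counted from the minimum at the reactant end of the path. The structure at the top of the path is a saddle point with a single imaginary frequency of 413i cm-1. How high is the climb to it from `COC(C)(C)C(N)C#N`? It comes out as a 72.3 kcal/mol barrier in electronic energy above the minimum at the reactant end of the path at M06-2X/def2-TZVP//B3LYP-D3(BJ)/def2-SVP in the gas phase. The blind forecast of 52.0 kcal/mol for the barrier in electronic energy above the minimum at the reactant end of the path at M06-2X/def2-TZVP//B3LYP-D3(BJ)/def2-SVP in the gas phase lies 20.3 kcal/mol under the calculated value. The two ends of the same path are separated by a 21.1 kcal/mol reaction energy in electronic energy between the minima at the two ends of the path at M06-2X/def2-TZVP//B3LYP-D3(BJ)/def2-SVP in the gas phase.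

The geometry and the electron distribution come next, and charges are IAO charges and bond orders are Wiberg bond orders in the IAO basis, at B3LYP-D3(BJ)/def2-SVP. The carbon-carbon bond to the cyano group opens with C3-C2 at 1.48 Å at the reactant end of the path and stands at C3-C2 at 1.59 Å at the transition state. The forecast of 2.15 Å for C3-C2 is 0.56 Å longer than the calculated value. The bond between C4 and the oxygen opens with C4-O5 at 1.43 Å at the reactant end of the path and stands at C4-O5 at 1.99 Å at the transition state. The forecast of 2.05 Å for C4-O5 is 0.06 Å longer than the calculated value and counts as a hit. The expectation that C4-O5 would stay shorter than C3-C2 at the transition state does not hold. For O5 and C2 the same structure has O5-C2 at 1.50 Å and an O5-C2 bond order of 0.72. The distance settles at O5-C2 at 1.28 Å at the product end of the path. The calculation assigns a C3-C2 bond order of 0.80 at the transition state and a C4-O5 bond order of 0.37, and the bond order of C3-C2 at the transition state, 0.80, is larger than that of C4-O5, 0.37. The bond between C4 and C3 comes out with a C4-C3 bond order of 1.06 at the transition state.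

The oxygen's charge can be followed along the path: the reactant has O5 with a charge of -0.41 e at the reactant end of the path, and the saddle point has O5 with a charge of -0.35 e at the transition state. For its partner, the reactant has C2 with a charge of 0.10 e at the reactant end of the path, and the saddle point has C2 with a charge of 0.21 e at the transition state.

How far has each bond come? C4-O5 stands at 61% of its change in bond order, and O5-C2 stands at 60% of its change in bond order. C3-C2 stands at 21% of its change in bond order. Along the path C3-C2 lags behind C4-O5. Turning to the motion at the saddle point, of the stretching of the three forming and breaking bonds in the imaginary mode, C4-O5 makes up 57%. On average the three forming and breaking bonds stand at 47% of their change in bond order at the transition state. The blind forecast that the transition state would be central holds: this is a central transition state.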